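Three groups sit directly on the reacting carbons in this step, cyano, nitro and methyl: `N#C/[CH:5]=[CH:1]/[CH:7]=[CH2:8].C/[CH:2]=[CH:9]/[N+](=O)[O-]>>C[C@H:2]1[C@H:5](C#N)[CH:1]=[CH:7][CH2:8][C@@H:9]1[N+](=O)[O-]`. The step drawn here, read from left to right, is a Diels-Alder reaction. One molecule, `[CH2:8]=[CH:7]/[CH:1]=[CH:5]/C#N`, is a chain of four carbons with double bonds C1-C5 and C8-C7. Its end C5 bears the cyano group and one hydrogen, and its other end, C8, is a methylene end. The other molecule, `C/[CH:2]=[CH:9]/[N+](=O)[O-]`, has the double bond C9-C2, with the nitro group on C9 and the methyl group on C2, trans as drawn. Two bonds form: C8-C9 joins the methylene end to the nitro-bearing carbon, and C5-C2 joins the cyano-bearing carbon to the methyl-bearing carbon. C1-C5, C8-C7 and C9-C2 each drop to a single bond, and C7-C1 rises to a double bond. At the saddle point the reacting atoms form a ring of six atoms, endo with the nitro group as reference. The product, `C[C@H:2]1[C@H:5](C#N)[CH:1]=[CH:7][CH2:8][C@@H:9]1[N+](=O)[O-]`, is a carbon ring of six whose one carbon-carbon double bond is C7-C1, with cyano, methyl and nitro groups on the neighbouring ring carbons C5, C2 and C9, and C8 now a ring methylene. In this class two molecules meet at the saddle point; its barriers here are measured from the separated molecules, at B3LYP-D3(BJ)/def2-SVP, gas phase, on that level's own geometries and harmonic frequencies. Zero-point energy is what a molecule's vibrations keep at absolute zero; a barrier takes in its change from starting point to saddle point. For this step the calculation gives 11.8 kcal/mol in electronic energy and 13.9 kcal/mol with zero-point energy: its correction is +2.1 kcal/mol. In the 3,922 steps counted for this class the median correction is +1.7 kcal/mol, four in five from +1.3 kcal/mol to +2.1 kcal/mol; this step's correction lies at the upper end of that range. For a further step of the class: its electronic barrier plus 1.7 kcal/mol, margin 0.4 kcal/mol: enough in at least four of five counted steps. This step's own sum, 13.5 kcal/mol, misses the computed 13.9 kcal/mol by 0.4 kcal/mol: inside the margin.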